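`Fc1ccccc1-c1ccsc1[CH:5]=[O:4].[RuH2:6]<-1<-2(<-[C-]#[O+])<-[NH:1](CC[P]1(C)C)CC[P]2(C)C`

Begin with the organic partner, an aldehyde: C5 is bonded to O4 and bound to a five-membered sulfur ring, and that ring also carries a fluorinated phenyl ring. Its partner is a ruthenium pincer hydride complex, and you see both here: `Fc1ccccc1-c1ccsc1[CH:5]=[O:4].[RuH2:6]<-1<-2(<-[C-]#[O+])<-[NH:1](CC[P]1(C)C)CC[P]2(C)C>>Fc1ccccc1-c1ccsc1[CH2:5][O-:4].[RuH+:6]<-1<-2(<-[C-]#[O+])<-[NH:1](CC[P]1(C)C)CC[P]2(C)C`. The step is the shift of a hydride from a pincer complex of ruthenium to a carbonyl group, as far as the ion pair. At the start the two drawn molecules make up a single complex. Both energies and geometries are those of OrbMol v2, a neural network potential. What sits on the metal? The ligands of Ru6 at the start include carbon monoxide and an amine pincer with two dimethylphosphino arms. Ru6 carries hydrides as well, and H6 is one of them. Where does H6 go? By the drawing, C5-H6 forms, and Ru6-H6 breaks. The drawing leaves it out, but at the end H6 is still held by Ru6 as well. And H1? H1 stays on N1, and at the end it holds O4 in an ion pair, and its own move was not followed.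

The forecaster saw the structures, the type of step, the method and a remark on the start, but no number. The forecaster judged H6 unusually rich in electrons, with the other hydride on the metal weakening its hold and the phosphine arms adding density, although the carbon monoxide withdrew some. It reasoned that the aldehyde was a good acceptor, unhindered, with only moderate conjugation into the sulfur ring and slight pressure from the out-of-plane aryl group. It expected N1-H1 to give the key help, donating a hydrogen bond to O4 as charge built there and keeping the developing alkoxide held beside the cationic metal. It judged the step quite easy, yet it counted from a start that likely already held a hydrogen-bonded complex, and it settled on a modest barrier rather than a very low one. It expected an early to middling saddle point, with a reactive hydride meeting an activated carbonyl and the separating charge keeping the step from running strongly downhill.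

Now turn to what the calculation found. OrbMol v2 imitates ωB97M-V/def2-TZVPD; a small network trained at that level on similar steps corrected its electronic energies. What do these energies omit? The electronic energies hold no zero-point energy, and a hydrogen moves in this step. The zero is the starting minimum, in gas-phase electronic energy. The computation gives a barrier that comes to 3.8 kcal/mol. A single conformer and arrangement of the partners was followed, and a lower one is not ruled out. The guess for the barrier, 9.0 kcal/mol, lay 5.2 kcal/mol too high. The end minus the start is -0.4 kcal/mol, too little to call one the lower.

What does the saddle point look like? Look first at the hydrogen on its way between metal and carbon. C5-H6 is 1.62 Å at the transition state, and Ru6-H6 is 1.75 Å in the transition state. The forecast of 1.65 Å for C5-H6 at the transition state ended up 0.03 Å too long, and the guess of 1.80 Å for Ru6-H6 in the transition state proved 0.05 Å too long. Next, take the contact between the amine and the oxygen of the aldehyde. O4···H1 is 1.75 Å in the transition state, and N1-H1 stands at 1.03 Å at the transition state. At the saddle point the angle N1-H1-O4 comes to 163°. Three values complete your picture of the core. At the transition state O4-C5 measures 1.25 Å, and at the saddle point Ru6-N1 measures 2.18 Å. At the saddle point the angle Ru6-H6-C5 comes to 146°. And the points on either side of the saddle? No bond lengths are given for the start and the end, as too few were checked.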